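A carbonyl group and a methylthio group sit next to the reacting atoms in `CCC(=O)/[CH:5]=[S+:4]/[O-:2].CS[CH:3]=[CH2:8]>>CCC(=O)[C@@H:5]1[S:4][O:2][CH2:8][C@@H:3]1SC`. On the left, C5 carries one hydrogen and the carbonyl group, whose far side is an ethyl group. C5 is double-bonded to S4, which bears the formal positive charge, and O2 bears the formal negative one. In the alkene, C3 carries the methylthio group and C8 is a methylene end.

As drawn, from left to right, this step is a 1,3-dipolar cycloaddition of a sulfine (a thiocarbonyl oxide) to an alkene. This sulfine has two forms, and this step starts from the one with the larger group on carbon across from the oxygen; its barrier and reaction energy count from that form alone. Partner A is `CCC(=O)/[CH:5]=[S+:4]/[O-:2]`, which bears O2, S4 and C5, and partner B is `[CH2:8]=[CH:3]SC`, which bears C3 and C8.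

Which bonds have to change? Two bonds form, C5-C3 and O2-C8. C5-S4 drops to a single bond, and C3-C8 drops to a single bond. The product ring has five atoms: C5, S4, O2, C8 and C3. The carbonyl group remains on C5 and the methylthio group remains on C3.

Is there a stop between the two ends of the path? The path runs in one stage, over a saddle point with a single imaginary frequency of 469i cm-1. The shape of this transition state is endo, with the carbonyl group s-trans to the C5-S4 double bond, and its reacting atoms form a ring of five atoms.

How long are the forming bonds at that point? The optimised structure has 2.35 Å for C5-C3 and 1.96 Å for O2-C8 at the transition state. The product has C5-C3 measuring 1.56 Å at the product end of the path and O2-C8 measuring 1.41 Å.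

The charges are IAO charges and the bond orders are of Wiberg's kind, in the IAO basis, at B3LYP-D3(BJ)/def2-SVP. How far has each new bond come in those terms? C5-C3 has made 32% of its change in bond order at the transition state, and O2-C8 has made 44% of its change in bond order. Among the bonds already present, the same structure shows C5-S4 with a bond order of 1.26, C3-C8 with a bond order of 1.44 and S4-O2 with a bond order of 1.11. Where does this place the saddle point between reactant and product? On average the two forming bonds stand at 38% of their change in bond order, and the transition state is early.

Which partner gives electrons? The gap from the HOMO of partner B to the LUMO of partner A at B3LYP-D3(BJ)/def2-SVP, 2.4 eV, is smaller than the gap from the HOMO of partner A to the LUMO of partner B at B3LYP-D3(BJ)/def2-SVP, 7.5 eV. The flow of charge runs the same way in the calculation: partner B has given up 0.21 e of charge at the transition state, and partner A has taken up 0.21 e of charge at the transition state.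

Now the energies: energies are given in free energy (harmonic, 1 atm) at ωB97M-V/def2-TZVP//B3LYP-D3(BJ)/def2-SVP in the gas phase and a barrier is counted from the complex of the two partners, unless something else is named. How high is the barrier? The calculation gives a 28.7 kcal/mol barrier at ωB97M-V/def2-TZVP//B3LYP-D3(BJ)/def2-SVP in the gas phase, in free energy (harmonic, 1 atm), above the complex of the two partners.

What does it cost, in electronic energy, to bend each partner into shape? The electronic distortion energy of partner B at B3LYP-D3(BJ)/def2-SVP in the gas phase, 9.0 kcal/mol, is smaller than that of partner A, 15.3 kcal/mol. The 15.3 kcal/mol of electronic energy to distort partner A, the 9.0 kcal/mol of electronic energy to distort partner B and the electronic interaction energy of -17.9 kcal/mol between them add up to the barrier of 6.4 kcal/mol in electronic energy above the separated molecules at B3LYP-D3(BJ)/def2-SVP in the gas phase.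

Where does the step end? Once the ring has closed, the calculation arrives at a -22.3 kcal/mol reaction energy at ωB97M-V/def2-TZVP//B3LYP-D3(BJ)/def2-SVP in the gas phase, in free energy (harmonic, 1 atm), between the minima at the two ends of the path.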